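`C/[N:9]=[N+:2](\C)[N-:5]c1c(F)c(F)c(F)c(F)c1F.FC(F)(F)[C:4]#[CH:1]>>C[N:9]1[N:2](C)[N:5](c2c(F)c(F)c(F)c(F)c2F)[C:4](C(F)(F)F)=[CH:1]1`

`C/[N:9]=[N+:2](\C)[N-:5]c1c(F)c(F)c(F)c(F)c1F.C[C:4]#[CH:1]>>C[N:9]1[N:2](C)[N:5](c2c(F)c(F)c(F)c(F)c2F)[C:4](C)=[CH:1]1`

The two reactions drawn here belong to one class: read from left to right, each is a 1,3-dipolar cycloaddition of an azimine to an alkyne.

What stays the same in the trifluoromethyl member and the methyl member is the azimine, a chain of three nitrogens. N9 carries a methyl group and is double-bonded to N2. N2 carries the second methyl group and a formal positive charge. N5 is single-bonded to N2, carries a formal negative charge and bears a pentafluorophenyl ring. The partner in each case is a terminal alkyne, with a hydrogen on C1 and a triple bond between C1 and C4.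

The bond changes are shared as well. N9-C1 forms at one end of the nitrogen chain and N5-C4 forms at the other, in the same step. N9-N2 drops to a single bond, and C1-C4 drops to a double bond. No bond breaks.

The one change between the members is the group on C4: a trifluoromethyl group in the trifluoromethyl member, a methyl group in the methyl member. It sits directly on a reacting atom. C4 is the carbon that takes on the new bond to N5.

Each product is an uncharged ring of five atoms: N9, N2, N5, C4 and C1. The methyl groups remain on N9 and N2, the pentafluorophenyl ring on N5, and the hydrogen on C1.

At 1.0 kcal/mol or less a gap counts as too close to call; for either member a barrier is the height above the separated molecules; every barrier below is computed at B3LYP-D3(BJ)/def2-SVP in the gas phase; each structure is optimised at B3LYP-D3(BJ)/def2-SVP, and the harmonic frequencies are computed on it at the same level; for the free energies every molecule counts as an ideal gas at 1 atm and 298.15 K; two freely moving molecules have become one body at the saddle point, which trades translation and rotation for vibration, and the free energy counts this trade where the electronic energy does not.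

The trifluoromethyl member comes to a barrier of 8.4 kcal/mol in electronic energy, the methyl member to one of 12.4 kcal/mol; between the two lies a gap of 4.0 kcal/mol, the trifluoromethyl member being the lower.

In free energy one finds a barrier of 21.8 kcal/mol for the trifluoromethyl member and of 25.5 kcal/mol for the methyl member; between the two lies a gap of 3.7 kcal/mol, the trifluoromethyl member being the lower.

Going from electronic energy to free energy, the barrier of the trifluoromethyl member moves by +13.4 kcal/mol, that of the methyl member by +13.1 kcal/mol; the methyl member's barrier less the trifluoromethyl member's makes a gap of +4.0 kcal/mol before the change and of +3.7 kcal/mol after, a move of 0.3 kcal/mol.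

With 532 pairs of 359 reactions of this class counted, the sizes of the moves have these medians: 13.1 kcal/mol for a barrier, 0.5 kcal/mol for a gap; for eight of ten gaps the move is 1.0 kcal/mol or less; among the 355 pairs with a called gap in electronic energy the order is the same in free energy for 315, the other way round for 1 and too close to call for 39; the count holds this pair too.

As for a further pair of this class, take the gap in electronic energy as the estimate of the gap in free energy, usually to within 1.0 kcal/mol; a barrier by itself moves by 13.1 kcal/mol in the median, at least twice as far as a gap (0.5 kcal/mol); the 1.0 kcal/mol comes from the spread of the gaps' moves and holds nothing of the error of the harmonic treatment.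

For this pair the gap's move is 0.3 kcal/mol: within the 1.0 kcal/mol of eight in ten; the trifluoromethyl member has the lower barrier in electronic energy and in free energy alike: the order holds.

How often such an estimate holds was counted on some computed cases of the class; for further cases it may hold less often.

Outside that comparison, on the same geometries, the more reliable ωB97M-V/def2-TZVP gives electronic barriers of 15.3 kcal/mol for the trifluoromethyl member and 19.8 kcal/mol for the methyl member.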